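`CC(O)[CH:8]=[CH2:7].C[C:3](=O)[OH:5]`

Take the bonds C7-C3, C8-O5, C3-O5 and C8-C7, and ask of each, as you read this reaction, whether it is made or broken: `CC(O)[CH:8]=[CH2:7].C[C:3](=O)[OH:5]>>CC(O)[CH:8]([OH:5])[CH2:7][C:3](C)=O`. The class of this step gathers steps that start from two molecules, drawn from a public data set and recomputed alike, in each of which, as here, a carbon-carbon bond forms, a carbon-oxygen bond forms, a carbon-oxygen bond breaks and a carbon-carbon double bond becomes a single bond. The class takes in which changing bonds share an atom and leaves out all else in a structure; in size the members go up to 10 non-hydrogen atoms.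

What are the two molecules? On the left you have `[CH2:7]=[CH:8]C(C)O`, a secondary alcohol carrying a vinyl group, and `C[C:3](=O)[OH:5]`, acetic acid. In the alcohol, C7 is the terminal methylene carbon of the double bond, and C8 is its other end, with one hydrogen and the carbon that bears the hydroxyl group and a methyl group. In the acid, C3 is the carboxyl carbon: it bears a methyl group and a carbonyl oxygen, and O5 is its hydroxyl oxygen. What becomes of your four bonds? C7-C3 is a new bond, C8-O5 is a new bond, C3-O5 breaks, and C8-C7 drops to a single bond. And at the saddle point? The reacting atoms make a ring of four atoms, C3, O5, C8 and C7. What do you end up with? The product `C[C:3](=O)[CH2:7][CH:8]([OH:5])C(C)O` is a ketone: C3 now stands between its methyl group and C7, and C8 bears O5 as a new hydroxyl group.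

Geometries from B3LYP-D3(BJ)/def2-SVP; on them electronic energies in the gas phase, barriers from the separated molecules. 56.9 kcal/mol at B3LYP/def2-SVP, 50.3 kcal/mol at B3LYP-D3(BJ)/def2-SVP: this step's barrier moves by -6.6 kcal/mol between the two. For that change the class's median is -6.4 kcal/mol over 179 steps computed alike; eight of ten lie between -8.1 kcal/mol and -5.2 kcal/mol; this step lies inside that span. The barrier at B3LYP-D3(BJ)/def2-SVP of a next step computed alike is estimated by its barrier at B3LYP/def2-SVP with the class's median added, give or take 1.7 kcal/mol: it held in eight of ten or more of these steps. Taken as it is, this step's barrier at B3LYP/def2-SVP misses the one at B3LYP-D3(BJ)/def2-SVP by 6.6 kcal/mol; the sum with the median, 50.5 kcal/mol, is 0.2 kcal/mol off, within the allowance. This step is one of the 179 steps counted.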